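`N[C:9](O)=[O:8].C/[CH:3]=[CH:4]\N`

The bonds to deal with are C4-C9, C3-O8, C4-C3 and C9-O8, all labelled in `N[C:9](O)=[O:8].C/[CH:3]=[CH:4]\N>>C[CH:3]1[O:8][C:9](N)(O)[CH:4]1N`. In this step a carbon-carbon bond forms, a carbon-oxygen bond forms, a carbon-carbon double bond becomes a single bond and a carbon-oxygen double bond becomes a single bond; the steps of its class, steps that start from two molecules, taken from a public data set and computed anew, all share this pattern of bonds between the same elements. The sorting looks at the changing bonds and at which of them share an atom, at nothing beyond in the molecules; the members hold up to 10 non-hydrogen atoms.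

One molecule is carbamic acid, `N[C:9](=[O:8])O`: its carbon, C9, carries an amino group and a hydroxyl group and has a double bond to the oxygen O8. The other is an enamine, `C/[CH:3]=[CH:4]\N`, with its double bond between C3 and C4. C3 carries a methyl group and one hydrogen, C4 carries an amino group and one hydrogen, and the methyl and amino groups stand cis as drawn. Two new bonds have to link the molecules. The amino-bearing carbon C4 pairs with the acid carbon, and C4-C9 forms. The methyl-bearing carbon C3 pairs with the oxygen O8, and C3-O8 forms. C4-C3 drops to a single bond, and C9-O8 drops to a single bond. At the saddle point, C3, C4, C9 and O8 form a ring of four atoms.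

The product, `C[CH:3]1[O:8][C:9](N)(O)[CH:4]1N`, is an oxetane, and its four-membered ring of one oxygen and three carbons is what is new. C9 now bears the amino group, the hydroxyl group, O8 and C4. C3 keeps its methyl group and gains O8, and C4 keeps its amino group and gains C9.

On geometries from B3LYP-D3(BJ)/def2-SVP throughout: electronic energies in the gas phase, with barriers from the separated molecules. Between B3LYP-D3(BJ)/def2-SVP and ωB97M-V/def2-TZVP this step's barrier moves by +1.8 kcal/mol: from 63.5 kcal/mol to 65.3 kcal/mol. Among the 193 steps of its class computed alike the median move is +1.0 kcal/mol; between -0.5 kcal/mol and +3.1 kcal/mol lie eight of ten: this step lies inside that span. Here the allowance outweighs the class's median move, +1.0 kcal/mol; for a next step of this class computed alike, add the class's median to its barrier at B3LYP-D3(BJ)/def2-SVP and allow 2.1 kcal/mol either way for the barrier at ωB97M-V/def2-TZVP: the sum lay that near in eight of ten or more of the steps counted. Left as it stands, this step's 63.5 kcal/mol at B3LYP-D3(BJ)/def2-SVP lies 1.8 kcal/mol from its barrier at ωB97M-V/def2-TZVP; once the median is added the distance is 0.8 kcal/mol (the sum: 64.5 kcal/mol): within the allowance. The 193 steps counted include this step.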